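Which bonds have to be made and broken in `C[C:1]1=[CH:13][CH:9]=[C:11]([N+](=O)[O-])[CH2:4][CH2:10]1.N#C/[CH:5]=[CH:2]/C#N>>C[c:1]1[cH:13][cH:9][c:11]([N+](=O)[O-])[cH:4][cH:10]1.N#C[CH2:5][CH2:2]C#N`? H4-C4 and C10-H10 break, and H4-C5 and H10-C2 form. The step drawn here, read from left to right, is a transfer of two hydrogens from a dihydroarene to an alkene, drawn as one step. Reading the labels, H4 leaves C4 for C5 and H10 leaves C10 for C2, so the two hydrogens come off neighbouring ring carbons and arrive on the two alkene carbons, each of which carries a cyano group. C5-C2 drops to a single bond. The six-membered ring keeps its methyl group on C1 and its nitro group on C11.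

A sceptic wants the ground named before any height is quoted. The saddle point and the minima on both sides were optimised at B3LYP-D3(BJ)/def2-SVP in the gas phase, and every other level named below is a single point on those structures. What has to be known? How high is the barrier at each level? How far apart in energy do the two ends of the path lie? And how far does each level's barrier stand from that of the geometry's own level?

The setting, unless another is named: electronic energy, B3LYP-D3(BJ)/def2-SVP, the gas phase, with a barrier measured from the complex of the two partners. The reference comes from the level of the optimisation, where the calculation finds a barrier of 29.1 kcal/mol at B3LYP-D3(BJ)/def2-SVP in the gas phase, in electronic energy, above the complex of the two partners. What does B3LYP/6-31G(d) make of the same structures? Its single point yields a barrier of 31.7 kcal/mol at B3LYP/6-31G(d)//B3LYP-D3(BJ)/def2-SVP in the gas phase, in electronic energy, above the complex of the two partners. And PBE0-D3(BJ)/def2-SVP? The computed answer is a barrier of 24.8 kcal/mol at PBE0-D3(BJ)/def2-SVP//B3LYP-D3(BJ)/def2-SVP in the gas phase, in electronic energy, above the complex of the two partners. That leaves M06-2X/def2-TZVP, and the single point there brings a barrier of 35.8 kcal/mol at M06-2X/def2-TZVP//B3LYP-D3(BJ)/def2-SVP in the gas phase, in electronic energy, above the complex of the two partners.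

Now the two ends of the path. The step as drawn carries a -34.1 kcal/mol reaction energy at B3LYP-D3(BJ)/def2-SVP in the gas phase, in electronic energy, between the minima at the two ends of the path. The next single point brings a -34.6 kcal/mol reaction energy at B3LYP/6-31G(d)//B3LYP-D3(BJ)/def2-SVP in the gas phase, in electronic energy, between the minima at the two ends of the path. Then come a -35.4 kcal/mol reaction energy at PBE0-D3(BJ)/def2-SVP//B3LYP-D3(BJ)/def2-SVP in the gas phase, in electronic energy, between the minima at the two ends of the path and a -36.7 kcal/mol reaction energy at M06-2X/def2-TZVP//B3LYP-D3(BJ)/def2-SVP in the gas phase, in electronic energy, between the minima at the two ends of the path.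

Now the differences in the barrier, each with its direction, in the same order of levels. How far from the reference does the first single point stand? With B3LYP-D3(BJ)/def2-SVP as the reference, B3LYP/6-31G(d)//B3LYP-D3(BJ)/def2-SVP gives a barrier, counted from the complex of the two partners, that is 2.6 kcal/mol higher, in electronic energy in the gas phase. And the second? With B3LYP-D3(BJ)/def2-SVP as the reference, PBE0-D3(BJ)/def2-SVP//B3LYP-D3(BJ)/def2-SVP gives a barrier, counted from the complex of the two partners, that is 4.3 kcal/mol lower, in electronic energy in the gas phase. And the third? With B3LYP-D3(BJ)/def2-SVP as the reference, M06-2X/def2-TZVP//B3LYP-D3(BJ)/def2-SVP gives a barrier, counted from the complex of the two partners, that is 6.7 kcal/mol higher, in electronic energy in the gas phase.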